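Two bonds have to change in `C[Si](C)(C)/[C:9](=[CH:8]/[CH:6]=[N:2]/C)[CH3:3]>>C[Si](C)(C)[C:9](/[CH:8]=[CH:6]\[NH:2]C)=[CH2:3]`: H3-N2 forms and H3-C3 breaks.

The step drawn here, read from left to right, is a [1,5] sigmatropic shift of hydrogen from a methyl group, cis to the imine carbon and facing the lone pair of nitrogen, to the nitrogen of a 1-azadiene, giving a dienamine.

What does the reactant look like around these atoms? Its chain runs from N2 through C6 and C8 to C9. N2 carries a methyl group and a double bond to C6. C6 carries one hydrogen and a single bond to C8. C8 also carries one hydrogen and a double bond to C9.

What sits at the far end of the chain? C9 bears the trimethylsilyl group and the methyl carbon C3. C3 carries three hydrogens, and H3 is one of them.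

What happens to the chain between C3 and N2? C3-C9 rises to a double bond, and C9-C8 drops to a single bond. C8-C6 rises to a double bond, and C6-N2 drops to a single bond.

What do the two ends of the chain bear in the product? N2 now bears the former H3 beside its methyl group, and C3 is a methylene end.

Both barriers are electronic energies in the gas phase, counted from the reactant at its lowest located minimum, on geometries from B3LYP-D3(BJ)/def2-SVP.

Between B3LYP-D3(BJ)/def2-SVP and B3LYP-D3(BJ)/def2-TZVP this step's barrier moves by +1.6 kcal/mol: from 25.7 kcal/mol to 27.3 kcal/mol.

Computed alike, 193 steps of its class show a median move of +1.8 kcal/mol; eight of ten of those steps lie between +1.5 kcal/mol and +2.7 kcal/mol: this step lies inside that span.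

Take what B3LYP-D3(BJ)/def2-SVP gives for the barrier of a next step computed alike, add the class's median, and the result estimates the B3LYP-D3(BJ)/def2-TZVP barrier within an allowance of 0.9 kcal/mol: for eight of ten or more of the counted steps the allowance was enough.

Left as they are, this step's two barriers are 1.6 kcal/mol apart; the sum with the median, 27.5 kcal/mol, is 0.2 kcal/mol off, within the allowance.

This step is one of the 193 steps counted.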